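Question: how high is the barrier of the step below, and in how many ways can that one barrier be quoted?

The reaction as drawn is `O=[C:6]=[C:5](F)F.CN(C)C(=O)C[C:9]#[CH:8]>>CN(C)C(=O)C[C:9]1=[CH:8][C:5](F)(F)[C:6]1=O`. C5 carries two fluorine atoms and is double-bonded to C6, the carbon that bears the oxygen. C8 is the alkyne end with its hydrogen, and C9 carries the methylene group that links it to the dimethylamide group. Two bonds form, C5-C8 and C6-C9. C5-C6 drops to a single bond, and the triple bond C9-C8 ends as a double bond. The product holds a four-membered ring. The step drawn here, read from left to right, is a [2+2] cycloaddition of a ketene with an alkyne to a cyclobutenone.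

How high is the saddle point on this path? Which kind of energy does the number belong to, and from which zero is it counted?

The convention comes first: unless something else is named, barriers are counted from the separated molecules and given in electronic energy, in the gas phase, at ωB97M-V/def2-TZVP//B3LYP-D3(BJ)/def2-SVP. On this convention the step has a 6.8 kcal/mol barrier in electronic energy above the separated molecules at ωB97M-V/def2-TZVP//B3LYP-D3(BJ)/def2-SVP in the gas phase.

Now the kinds of energy, one at a time. Zero-point energy comes next, and the step then has a 7.4 kcal/mol barrier in electronic energy with zero-point energy above the separated molecules at ωB97M-V/def2-TZVP//B3LYP-D3(BJ)/def2-SVP in the gas phase. Enthalpy brings a 7.0 kcal/mol barrier in enthalpy above the separated molecules at ωB97M-V/def2-TZVP//B3LYP-D3(BJ)/def2-SVP in the gas phase. Free energy gives the step a 19.6 kcal/mol barrier in free energy (harmonic, 1 atm) above the separated molecules at ωB97M-V/def2-TZVP//B3LYP-D3(BJ)/def2-SVP in the gas phase. The treatment of the low modes after Grimme yields a 20.5 kcal/mol barrier in free energy (low modes after Grimme, 1 atm) above the separated molecules at ωB97M-V/def2-TZVP//B3LYP-D3(BJ)/def2-SVP in the gas phase.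

A standard state names the reference at which the free energy of a species is quoted, and for a dissolved species that reference is a fixed molar concentration. With that reference the harmonic treatment gives a 17.7 kcal/mol barrier in free energy (harmonic, 1 M) above the separated molecules at ωB97M-V/def2-TZVP//B3LYP-D3(BJ)/def2-SVP in the gas phase, and the Grimme treatment gives an 18.6 kcal/mol barrier in free energy (low modes after Grimme, 1 M) above the separated molecules at ωB97M-V/def2-TZVP//B3LYP-D3(BJ)/def2-SVP in the gas phase.

From where does the count start? The two partners also form a complex, a minimum of its own at the reactant end of the path. The step then has a 10.6 kcal/mol barrier in electronic energy above the complex of the two partners at ωB97M-V/def2-TZVP//B3LYP-D3(BJ)/def2-SVP in the gas phase. The same zero in free energy gives an 11.9 kcal/mol barrier in free energy (low modes after Grimme, 1 atm) above the complex of the two partners at ωB97M-V/def2-TZVP//B3LYP-D3(BJ)/def2-SVP in the gas phase. Counted from the complex of the two partners the barrier in electronic energy at B3LYP-D3(BJ)/def2-SVP in the gas phase is 6.1 kcal/mol higher than counted from the separated molecules. The depth of the complex is no sharp number here: in a double-zeta basis close partners borrow each other's basis functions, and that lowers both the complex and the transition state by a few kcal/mol against the separated molecules.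

Where does the step lead? The step has a reaction energy that comes to -70.4 kcal/mol in electronic energy between the minima at the two ends of the path at ωB97M-V/def2-TZVP//B3LYP-D3(BJ)/def2-SVP in the gas phase. Its path has a reaction energy that comes to -68.9 kcal/mol in electronic energy between the minima at the two ends of the path at B3LYP-D3(BJ)/def2-SVP in the gas phase.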